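`CC[C:2](C)=[N+:5]=[N-:3].CC[C:6]#[CH:1]`

The diazo partner in this case carries a methyl and an ethyl group on its carbon, C2, and no hydrogen there; N5 stands next to C2, and N3 is the terminal nitrogen. In the alkyne partner, C6 bears an ethyl group and C1, the terminal carbon, bears one hydrogen. The reaction under discussion is `CC[C:2](C)=[N+:5]=[N-:3].CC[C:6]#[CH:1]>>CC[C@@:2]1(C)[N:5]=[N:3][C:6](CC)=[CH:1]1`.

The drawing of the diazo partner has double bonds C2-N5 and N5-N3, with a positive formal charge on N5 and a negative one on N3. The alkyne partner has the triple bond C1-C6, and the drawn product has no formal charges. No atom leaves, no hydrogen moves, and the product holds every atom of both partners.

What happens to the bonds can be read from the two sides of the reaction. Two bonds form: C2-C1 joins the diazo carbon to the terminal alkyne carbon, and N3-C6 joins the terminal nitrogen to the alkyne carbon with the ethyl group. C2-N5 drops to a single bond, and C1-C6 drops to a double bond. N5-N3 is drawn as a double bond on both sides, so the drawing alone records no change there. C2-C1 and N3-C6 form in the same step, and at its transition state the reacting atoms form a ring of five atoms.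

In the drawn product, the ring runs from C2 through N5, N3, C6 and C1 and back to C2. C6 keeps its ethyl group and is bonded to N3, while C1 keeps its hydrogen and is bonded to C2. C2 had three neighbours in the diazo partner; in the product it has four different ones, namely the methyl group, the ethyl group, N5 and C1, and the product is drawn with a defined configuration at this carbon.

Energies are electronic, at B3LYP-D3(BJ)/def2-SVP; the barrier is counted from the complex of the two partners; each number in a solvent rests on single points at the gas-phase geometries and is set against the gas phase; 0.5 kcal/mol or less counts as about the same. For this step the calculation gives a barrier of 13.7 kcal/mol in the gas phase. With the conductor-like model, acetonitrile raises the barrier by 0.5 kcal/mol; toluene raises it by 0.3 kcal/mol: both count as about the same as in the gas phase. With SMD, acetonitrile raises the barrier by 0.3 kcal/mol; toluene raises it by 0.2 kcal/mol: both count as about the same as in the gas phase. Which of the two continuum models is used, the conductor-like one or SMD, moves the barrier by no more than 0.5 kcal/mol for either solvent. Charges are IAO charges. The labelled atoms are C2, N5 and N3 of the diazo partner and C6 and C1 of the alkyne partner; at them C2-C1 and N3-C6 form, C2-N5 drops to a single bond, C1-C6 drops to a double bond, and N5-N3 is drawn double on both sides. The labelled atoms bear 0.12 e less charge, whatever its sign, at the transition state than at the reactant end of the path. Take 100 steps computed alike whose labelled atoms bear over 0.10 e less charge, signs aside, at the transition state: acetonitrile in the conductor-like model lowers the barrier in 31 of them, leaves it about the same in 37 and raises it in 32; this step is among the 37 with about the same barrier; in SMD acetonitrile leaves this step's barrier about the same.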